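Start with the drawn reactions. The trimethylsilyl member is `C[Si](C)(C)[N:3]=[N+:5]=[N-:1].CCOC[C:4]#[CH:9]>>CCOC[c:4]1[n:3]([Si](C)(C)C)[n:5][n:1][cH:9]1`, and the cyanomethyl member is `N#CC[N:3]=[N+:5]=[N-:1].CCOC[C:4]#[CH:9]>>CCOC[c:4]1[n:3](CC#N)[n:5][n:1][cH:9]1`. Both azides meet the same alkyne, `[CH:9]#[C:4]COCC`. Two bonds form, N3-C4 and N1-C9. N3 carries the varied group and bonds to C4, the alkyne carbon that bears the ethoxymethyl group. N1, the terminal nitrogen, carries no substituent and bonds to C9, the alkyne carbon with the hydrogen. N5, the middle nitrogen, stands between N3 and N1 and forms no new bond. In the product, the varied group and the ethoxymethyl group stand on neighbouring ring atoms, N3 and C4.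

The one change sits directly on an atom that gains a bond. In the trimethylsilyl member, silicon stands on N3. In the cyanomethyl member, a methylene carbon stands on N3, and that carbon carries the cyano group. The alkyne and the azide nitrogens are the same in both.

That leaves three open questions. How high is the barrier for each member? Does the change at N3 show up in N3-C4, the bond that starts at that atom, or in N1-C9 at the other end of the chain? Where does each reaction end?

What follows is electronic energy at ωB97M-V/def2-TZVP on geometries from B3LYP-D3(BJ)/def2-SVP in the gas phase, with each barrier counted from the separated molecules, wherever nothing else is named. For the barrier itself, going from the cyanomethyl member to the trimethylsilyl member raises the barrier in electronic energy above the separated molecules at ωB97M-V/def2-TZVP//B3LYP-D3(BJ)/def2-SVP in the gas phase by 4.0 kcal/mol, from 16.3 kcal/mol to 20.3 kcal/mol.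

Now the transition state of each member, where the reacting atoms form a ring of five atoms. N3 carries the group that was changed. The bond to measure next is N3-C4. The optimised structures have N3-C4 measuring 2.20 Å at the transition state of the cyanomethyl member and N3-C4 measuring 2.17 Å at the transition state of the trimethylsilyl member. Then comes the other forming bond, at the nitrogen with no group on it. For this bond, N1-C9 at the transition state of the trimethylsilyl member, 2.13 Å, is shorter than that bond at the transition state of the cyanomethyl member, 2.19 Å. Inside each structure, the two forming bonds can be set side by side. Here N3-C4 at the transition state of the cyanomethyl member, 2.20 Å, and N1-C9, 2.19 Å, are about the same, while N3-C4 at the transition state of the trimethylsilyl member, 2.17 Å, is longer than N1-C9, 2.13 Å.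

How far has each bond come? For this question, the bond orders are of Wiberg's kind, in the IAO basis, at B3LYP-D3(BJ)/def2-SVP. N1-C9 and N3-C4 are about equally far along at the transition state of the cyanomethyl member, and N1-C9 and N3-C4 are about equally far along at the transition state of the trimethylsilyl member. Across the pair, the two members are about the same in the mean share of their change in bond order that the two forming bonds have made and the synchronicity, all at the transition state. As for the place of the saddle point along the path, the transition state is early in both members.

Now the finished triazoles. The reaction energy in electronic energy between the separate, relaxed molecules of the two sides at ωB97M-V/def2-TZVP//B3LYP-D3(BJ)/def2-SVP in the gas phase for the cyanomethyl member, -78.0 kcal/mol, is lower than that for the trimethylsilyl member, -70.2 kcal/mol.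

Last comes the barrier again, with the method that built the geometries: the barrier in electronic energy above the separated molecules at B3LYP-D3(BJ)/def2-SVP in the gas phase for the cyanomethyl member, 9.2 kcal/mol, is lower than that for the trimethylsilyl member, 12.7 kcal/mol.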